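`CC(C)(C)[CH:4]=[C:5]=O.CC(C)[CH:9]=[O:1]`

Which bonds have to be made and broken is read from the labels C4, C5, C9 and O1 in the reaction as drawn: `CC(C)(C)[CH:4]=[C:5]=O.CC(C)[CH:9]=[O:1]>>CC(C)[C@H:9]1[C@H:4](C(C)(C)C)[C:5](=O)[O:1]1`.

The step drawn here, read from left to right, is a [2+2] cycloaddition of a ketene with a carbonyl compound to a beta-lactone.

The ketene is `CC(C)(C)[CH:4]=[C:5]=O`. Its C4 carries a tert-butyl group and one hydrogen and is joined by a double bond to C5. C5 has two double bonds, one to C4 and one to an unlabelled terminal oxygen, and it bears no hydrogen. The carbonyl partner is `CC(C)[CH:9]=[O:1]`, an aldehyde. Its C9 carries an isopropyl group and one hydrogen and is joined by a double bond to O1, which has no other neighbour.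

Two bonds form. C4-C9 is a new bond between the two carbons that carry the alkyl groups, and C5-O1 is a new bond between the middle carbon of the ketene and the aldehyde oxygen. No bond breaks as drawn. C4-C5 drops to a single bond, and C9-O1 drops to a single bond. The unlabelled oxygen keeps its double bond to C5, and the tert-butyl and isopropyl groups stay on the carbons that carried them.

The product `CC(C)[C@H:9]1[C@H:4](C(C)(C)C)[C:5](=O)[O:1]1` holds a four-membered ring of three carbons and one oxygen, a cyclic ester. C4 and C9 are now neighbours, and each is a stereocentre drawn with a defined configuration. C5 now bears O1 as its ring oxygen.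

B3LYP-D3(BJ)/def2-SVP, gas phase, for energies, geometries and harmonic frequencies alike; in this class two molecules meet at the saddle point, and both barriers count from the separated molecules. Added here is the change in zero-point energy, the energy that a molecule's vibrations keep even at absolute zero. This reaction's barrier: 18.8 kcal/mol in electronic energy, 20.5 kcal/mol with zero-point energy; the correction is +1.7 kcal/mol. In the 380 reactions counted for this class the median correction is +1.6 kcal/mol, four in five from +1.2 kcal/mol to +1.9 kcal/mol. Among these reactions a correction of +1.6 kcal/mol brought the electronic barrier to the one with zero-point energy, within a margin of 0.4 kcal/mol, in at least four cases in five. For this reaction the sum is 20.4 kcal/mol, the computed barrier 20.5 kcal/mol: a gap of 0.1 kcal/mol, inside the margin.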